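`C=[C:3]=[C:1](C)[CH:5](N)[C:6](C)=O`

C6-C5 is the bond to look at in `C=C=C(C)C(N)C(C)=O`, written with labels as `C=[C:3]=[C:1](C)[CH:5](N)[C:6](C)=O`. C6 is the carbonyl carbon of the acetyl group. C5 is the carbon that carries the amino group and one hydrogen. C5 hangs on C1, the allene carbon that bears a methyl group. C3 is the middle carbon of the allene, with a terminal methylene on its other side. Reading along the skeleton, C6 is bonded to C5, C5 to C1 and C1 to C3, while C6 and C3 have no bond between them. What does the first step do with these four atoms? In step 1 C6-C3 forms and C6-C5 breaks.

That gives `C=C(C(C)=O)/C(C)=C\N`, with labels `C=[C:3]([C:6](C)=O)/[C:1](C)=[CH:5]\N`. Note to self on what the drawing shows: the acetyl group, on C5 in the reactant, is on C3 in the product. C3 keeps its double bond to the methylene group. C3-C1 drops to a single bond, and C1-C5 rises to a double bond. The allene is gone and a chain of two double bonds joined by a single bond stands in its place. C5 is an alkene carbon with the amino group on it, and the drawing fixes the geometry of that double bond.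

All energies here are electronic energies, without zero-point or thermal corrections, at B3LYP-D3/TZVP in the gas phase; a barrier counts from the molecule before its step, optimised on its own. From the RGD1 data set come the energies, at B3LYP-D3/TZVP; from us the bond orders and charges, at B3LYP-D3(BJ)/def2-SVP on its geometries; the set tied each saddle point to its reaction by a trained classifier and reports no path followed from any of them at a DFT level. The data set lists step 1 in the opposite direction: there the side told here as the reactant is listed as the product, and the barrier told here is counted from the data set's own energies of the saddle point and of that side.

How high is the saddle point of this acetyl shift? The calculation finds a barrier of 57.6 kcal/mol for step 1. Beside it I note a reaction energy of -17.1 kcal/mol for step 1. At the saddle point the reacting atoms C6, C5, C1 and C3 form a ring of four atoms. How far is C6 from each of its two partners there? The optimised structure has 2.20 Å for C6-C5 and 2.16 Å for C6-C3 at the saddle point of step 1. A word on the next kind of number: the charges are IAO charges and the bond orders are of Wiberg's kind, in the IAO basis, at B3LYP-D3(BJ)/def2-SVP on the data set's geometries. C6's two contacts get a bond order of 0.30 for C6-C5 at the saddle point of step 1 and a bond order of 0.31 for C6-C3. The two backbone bonds of the ring show a bond order of 1.25 for C3-C1 and a bond order of 1.21 for C1-C5.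

The labels are carried from one step into the next, so that an atom has one label throughout. Where a molecule has several like atoms, which of them gets the label is our convention, no finding.

Now the second step, with `C=[C:3]([C:6](C)=O)/[C:1](C)=[CH:5]\N` as its reactant. In this molecule C3 and C5 are not bonded; they are the outer atoms of a three-carbon unit with C1 in the middle. C3 is tied to C1 by a single bond, C1 to C5 by a double bond, and C6 sits on C3. What changes among these four atoms? In step 2 C6-C1 and C3-C5 form and C6-C3 breaks.

The product is `C=C1[C@H](N)[C@]1(C)C(C)=O`, with labels `C=[C:3]1[C@H:5](N)[C@:1]1(C)[C:6](C)=O`. It holds a three-membered carbon ring with a methylene group double-bonded to one ring carbon. The ring atoms are C3, C5 and C1. C3 carries the methylene outside the ring, C5 the amino group and a hydrogen, C1 the methyl group and the acetyl group. The acetyl group, on C3 in the reactant, is on C1 in the product. C1-C5 drops to a single bond. Both C1 and C5 are drawn as stereocentres.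

For the energy of this ring closure I note a barrier of 84.4 kcal/mol for step 2. The two sides differ by a reaction energy of 21.8 kcal/mol for step 2. Read in the other direction, there is a reverse barrier of 62.7 kcal/mol for step 2. Here too the reacting atoms form a ring of four atoms at the saddle point: C6, C3, C5 and C1. How far has each of the three changing contacts come there? The optimised geometry has 1.56 Å for C6-C1 and 2.44 Å for C3-C5 and 1.79 Å for C6-C3 at the saddle point of step 2. In bond orders these three show a bond order of 0.83 for C6-C1, a bond order of 0.19 for C3-C5 and a bond order of 0.55 for C6-C3. The fourth bond of that ring shows a bond order of 1.20 for C1-C5.

From the first structure to the last, by the labels: C6-C1 and C3-C5 are there at the end and were not at the start; C6-C5 was there at the start and is not at the end; C6-C3 forms and breaks again on the way.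

What does the energy profile look like once the two steps are laid side by side as one chain?

Each step is an entry of its own in the data set; we have joined them: one entry's product is the next entry's reactant, and its energies in the two entries agree within 0.05 kcal/mol. Whether a molecule would take this road, the numbers do not say.

The joined numbers have the product of step 1 lying 17.1 kcal/mol below the starting molecule. Two saddle points flank that molecule: from the product of step 1 the way back is lower than the way on: 74.7 kcal/mol back over step 1's saddle point, 84.4 kcal/mol on over step 2's. For the second saddle point: the saddle point of step 2 lies 67.3 kcal/mol above the starting molecule: the product of step 1 lies 17.1 kcal/mol below the starting molecule, and step 2's barrier of 84.4 kcal/mol comes on top of that. On the top of the profile: the saddle point of step 2, 67.3 kcal/mol above the starting molecule, is the highest point of this chain. On the two steps set against each other: judged by electronic energy, step 2 is the slowest step of this chain: its barrier, 84.4 kcal/mol, is the largest, and it is also the largest rise to any later saddle point. And for the methylenecyclopropane that closes this road: the end of this chain lies 4.7 kcal/mol above the starting molecule.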